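`CN=[C:8]=[N:3]C.COc1ccc([C:6](=[O:4])[OH:9])cc1`

The question is what the exchange of the 4-methoxyphenyl group on C6 for a 3-cyanophenyl group does to the barrier and the transition state of this addition of an aromatic acid to a carbodiimide.

The reaction as drawn is `CN=[C:8]=[N:3]C.COc1ccc([C:6](=[O:4])[OH:9])cc1>>C/N=[C:8](/[NH:3]C)[O:4][C:6](c1ccc(OC)cc1)=[O:9]`. C8 stands in the centre of the cumulated chain, bonded to N3 and to a second nitrogen, and each nitrogen carries a methyl group. On the acid, C6 carries O4, O9 and the aromatic ring, and H9 sits on O9. As drawn, N3-H9 forms, C8-O4 forms and O9-H9 breaks, all in the same step. The varied group sits on C6, next to O4 and O9. On that ring the substituent stands para to the ring carbon bearing C6 as a methoxy group in `COc1ccc(C(=O)O)cc1`, and meta to that carbon as a cyano group in `N#Cc1cccc(C(=O)O)c1`.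

From the structures one would expect two opposing effects. The forecaster reasoned that the cyano group would make the acid stronger and let H9 leave O9 more willingly. It reasoned as well that the same group would make O4 a weaker nucleophile toward C8. The methoxy group should do the reverse. The forecaster judged that acidity would outweigh the nucleophilicity of the oxygen. The forecaster expected the 3-cyanophenyl member to have the lower barrier. The forecaster expected the two effects to cancel in part, and it guessed a figure for the gap.

Unless something else is named, an energy here is an electronic energy at ωB97M-V/def2-TZVP on geometries from B3LYP-D3(BJ)/def2-SVP in the gas phase, and a barrier is counted from the separated molecules. The blind forecast that the 3-cyanophenyl member would have the lower barrier holds: the barrier in electronic energy above the separated molecules at ωB97M-V/def2-TZVP//B3LYP-D3(BJ)/def2-SVP in the gas phase for the 4-methoxyphenyl member, 6.7 kcal/mol, is higher than that for the 3-cyanophenyl member, 3.8 kcal/mol. On the size of the gap, the blind forecast of 1.5 kcal/mol for the gap by which the 3-cyanophenyl member would lie below the other, both barriers taken in electronic energy above the separated molecules at ωB97M-V/def2-TZVP//B3LYP-D3(BJ)/def2-SVP in the gas phase, came out 1.4 kcal/mol too small, which counts as a hit. Across the pair, the barrier in electronic energy above the separated molecules at ωB97M-V/def2-TZVP//B3LYP-D3(BJ)/def2-SVP in the gas phase of the 4-methoxyphenyl member lies 2.9 kcal/mol above that of the 3-cyanophenyl member. The same two saddle points have a second pair of barriers: the barrier in electronic energy above the separated molecules at B3LYP-D3(BJ)/def2-SVP in the gas phase for the 4-methoxyphenyl member, 0.9 kcal/mol, is higher than that for the 3-cyanophenyl member, -1.7 kcal/mol. Where the step ends comes next: the reaction energy in electronic energy between the separate, relaxed molecules of the two sides at ωB97M-V/def2-TZVP//B3LYP-D3(BJ)/def2-SVP in the gas phase for the 3-cyanophenyl member, -18.5 kcal/mol, and that for the 4-methoxyphenyl member, -19.2 kcal/mol, are about the same.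

Now the transition states. The bond orders are of Wiberg's kind, in the IAO basis, at B3LYP-D3(BJ)/def2-SVP. The transition state is central in both members, and the two members are about the same in the mean share of their change in bond order that the three forming and breaking bonds have made and the synchronicity, all at the transition state.

O4 is bonded to C6, the atom that carries the ring. The bond it forms is C8-O4: C8-O4 at the transition state of the 4-methoxyphenyl member, 2.09 Å, is shorter than that bond at the transition state of the 3-cyanophenyl member, 2.13 Å. Then comes the new bond to the proton: N3-H9 at the transition state of the 4-methoxyphenyl member, 1.16 Å, is longer than that bond at the transition state of the 3-cyanophenyl member, 1.12 Å. N3-H9 is further along than C8-O4 at the transition state of the 4-methoxyphenyl member, and at the transition state of the 4-methoxyphenyl member, O9-H9 and N3-H9 are about equally far along. Turning to the 3-cyanophenyl member, at the transition state of the 3-cyanophenyl member, N3-H9 is further along than C8-O4, and O9-H9 and N3-H9 are about equally far along at the transition state of the 3-cyanophenyl member. That leaves the bond the acid gives up: O9-H9 at the transition state of the 3-cyanophenyl member, 1.42 Å, is longer than that bond at the transition state of the 4-methoxyphenyl member, 1.34 Å.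

Which distance at the transition state goes with the lower barrier in this pair?

In this pair the lower barrier in electronic energy above the separated molecules at ωB97M-V/def2-TZVP//B3LYP-D3(BJ)/def2-SVP in the gas phase goes with the longer O9-H9 distance at the transition state.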